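`COc1ccccc1[C:3]1=[CH:8][O:4][C:9]1(C)C>>COc1ccccc1[C:3]([CH:8]=[O:4])=[C:9](C)C`

`C[C:9]1(C)[O:4][CH:8]=[C:3]1C(=O)C(F)(F)F>>C[C:9](C)=[C:3](C(=O)C(F)(F)F)[CH:8]=[O:4]`

One class holds both reactions shown: taken from left to right as drawn, either one is a four-electron ring opening of a 2H-oxete.

The single change between the two structures is the group on C3: the 2-methoxyphenyl member carries a 2-methoxyphenyl group there, and the trifluoroacetyl member a trifluoroacetyl group. Each left-hand side is a four-membered ring. In it, C3 is doubly bonded to C8, C8 is bonded to O4, O4 to C9, and C9 to C3, and two methyl groups stand on C9. Each right-hand side is an open chain: an aldehyde group, with C8 doubly bonded to O4, stands on C3, and C3 is doubly bonded to C9. The same bonds change in both reactions. O4-C9 breaks, and the ring is gone. O4-C8 rises to a double bond, C3-C9 rises to a double bond, and C8-C3 drops to a single bond. On both sides the group sits on C3, an atom whose bonds change. In the 2-methoxyphenyl member a carbon of the benzene ring is bonded directly to C3, and the methoxy group stands on the neighbouring ring carbon, further off. In the trifluoroacetyl member the carbonyl carbon is bonded directly to C3, and the three fluorine atoms stand on the carbon beyond it, further off.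

Only the kind of energy changes; level and medium stay B3LYP-D3(BJ)/def2-SVP and the gas phase; one definition serves both members: right-hand side less left-hand side, taken between the reactant and the product, each at its lowest located minimum; reactants and products keep the structures optimised at B3LYP-D3(BJ)/def2-SVP, where their harmonic frequencies are computed as well; reaction energies are ranked with their signs, the more negative being the lower, and not ranked at 1.0 kcal/mol or less apart; free energy is meant at 298.15 K, with each molecule as an ideal gas at 1 atm.

For the reaction energy in electronic energy the calculation returns -18.2 kcal/mol for the 2-methoxyphenyl member and -13.3 kcal/mol for the trifluoroacetyl member; the difference comes to 4.9 kcal/mol, and the lower value belongs to the 2-methoxyphenyl member.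

The reaction energies in free energy are -20.2 kcal/mol (the 2-methoxyphenyl member) and -14.7 kcal/mol (the trifluoroacetyl member): the 2-methoxyphenyl member is lower in reaction energy by 5.5 kcal/mol.

The difference, the trifluoroacetyl member's reaction energy less the 2-methoxyphenyl member's, is itself a reaction energy: that of a formal exchange, the trifluoroacetyl member's reaction run forwards and the 2-methoxyphenyl member's run backwards.

The 2-methoxyphenyl member's reaction energy shifts by -2.0 kcal/mol between electronic energy and free energy; the trifluoroacetyl member's shifts by -1.4 kcal/mol; the difference between the two changes by 0.6 kcal/mol, from +4.9 kcal/mol to +5.5 kcal/mol.

The count for this class covers 368 pairs built from 264 reactions: the median sizes are 1.4 kcal/mol for the shift of a reaction energy and 0.4 kcal/mol for the change of a difference; in eight pairs out of ten the change stays at 0.7 kcal/mol or less; for the 303 pairs that can be ranked in electronic energy, the ranking in free energy is the same in 290, reversed in none and too close to call in 13; this pair was itself counted.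

In the case of one more pair from this class, the difference in free energy can be put equal to the one in electronic energy, a rule that is off by 0.7 kcal/mol or less eight times out of ten; of the 303 ranked pairs the ranking survives in 290; one reaction energy alone shifts by 1.4 kcal/mol in the median, at least double the 0.4 kcal/mol of a difference; the 0.7 kcal/mol reflects how the differences scatter, not how accurate the harmonic treatment is.

In this pair the difference changes by 0.6 kcal/mol, within the rule's 0.7 kcal/mol; the 2-methoxyphenyl member stays the lower member, in electronic energy and in free energy.

How often such an estimate holds was counted on some computed cases of the class; for further cases it may hold less often.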